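The groups beside the reacting atoms stand in the drawing `CS/[CH:6]=[CH:5]/[CH:7]=[CH2:4].CCC[CH:3]=[O:2]>>CCC[C@H:3]1[C@H:6](SC)[CH:5]=[CH:7][CH2:4][O:2]1`. A methylthio group sits on C6, at one end of the diene, and C4 at the other end is a bare methylene end. C5 and C7 between them carry hydrogen alone. A propyl chain sits on the carbonyl carbon C3, which is joined to O2.

The step drawn here, read from left to right, is a hetero-Diels-Alder reaction of a diene with a heterodienophile.

Which bonds change as drawn? Two bonds form, C6-C3 and C4-O2, and the product closes a ring of six atoms. C3-O2 drops to a single bond, C6-C5 and C7-C4 drop to single bonds, and C5-C7 rises to a double bond.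

What should this cost? One would expect the sulfur lone pair on C6 to push electron density toward C4, and that should pair C4 with the electrophilic carbonyl carbon. The forecaster reasoned that the drawn pairing was a mismatch and that the transition state should gain less from charge transfer. An aldehyde with no Lewis acid should add to the cost, and the diene should pay again to reach its s-cis form. Two pi bonds traded for two sigma bonds should release energy, but the strong carbonyl pi bond lost should keep the release below that of an all-carbon cycloaddition.

How high is the climb? Energies are given in electronic energy at ωB97M-V/def2-TZVP//B3LYP-D3(BJ)/def2-SVP in the gas phase and a barrier is counted from the separated molecules, unless something else is named. This step's numbers are for its exo transition state, which lies above the endo one. The climb to the saddle point comes out as a 29.0 kcal/mol barrier at ωB97M-V/def2-TZVP//B3LYP-D3(BJ)/def2-SVP in the gas phase, in electronic energy, above the separated molecules. The blind forecast of 31.0 kcal/mol for the barrier in electronic energy above the separated molecules at ωB97M-V/def2-TZVP//B3LYP-D3(BJ)/def2-SVP in the gas phase was 2.0 kcal/mol too high, which counts as a hit.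

Where does the count begin? A second starting point gives a 32.1 kcal/mol barrier at ωB97M-V/def2-TZVP//B3LYP-D3(BJ)/def2-SVP in the gas phase, in electronic energy, above the complex of the two partners. The distance between the two zeros has a second reading.

Counted from the complex of the two partners the barrier in electronic energy at B3LYP-D3(BJ)/def2-SVP in the gas phase is 4.8 kcal/mol higher than counted from the separated molecules. Keep basis-set superposition in mind: with a double-zeta basis, partners that sit close use each other's basis functions, so the complex and the saddle point both come out a few kcal/mol too low relative to the separated molecules.

What do other methods make of the same structures? On the geometries optimised at B3LYP-D3(BJ)/def2-SVP, the saddle point's and those of the minima on both sides, the barrier in electronic energy above the separated molecules in the gas phase comes to 23.1 kcal/mol at B3LYP-D3(BJ)/def2-SVP, 29.3 kcal/mol at ωB97X-D/6-311+G(d,p), 27.2 kcal/mol at ωB97X-D/def2-SVP and 29.0 kcal/mol at ωB97M-V/def2-TZVP. From B3LYP-D3(BJ)/def2-SVP to ωB97X-D/def2-SVP//B3LYP-D3(BJ)/def2-SVP the barrier, counted from the separated molecules, rises by 4.1 kcal/mol; both barriers are in electronic energy in the gas phase. From B3LYP-D3(BJ)/def2-SVP to ωB97X-D/6-311+G(d,p)//B3LYP-D3(BJ)/def2-SVP the barrier, counted from the separated molecules, rises by 6.2 kcal/mol; both barriers are in electronic energy in the gas phase.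

Continuum media come last. At B3LYP-D3(BJ)/def2-SVP, in electronic energy, a conductor-like polarizable continuum model of toluene in place of the gas phase raises the barrier, counted from the separated molecules, by 1.1 kcal/mol, and at B3LYP-D3(BJ)/def2-SVP, in electronic energy, the SMD (solvation model based on density) continuum model of toluene in place of the gas phase raises the barrier, counted from the separated molecules, by 1.3 kcal/mol. At B3LYP-D3(BJ)/def2-SVP, in electronic energy, a conductor-like polarizable continuum model of acetonitrile in place of the gas phase raises the barrier, counted from the separated molecules, by 2.1 kcal/mol, and at B3LYP-D3(BJ)/def2-SVP, in electronic energy, the SMD (solvation model based on density) continuum model of acetonitrile in place of the gas phase raises the barrier, counted from the separated molecules, by 1.8 kcal/mol.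

Where does the step lead? The path shows a -19.0 kcal/mol reaction energy at B3LYP-D3(BJ)/def2-SVP in the gas phase, in electronic energy, between the minima at the two ends of the path. The same path also has a -20.5 kcal/mol reaction energy at ωB97M-V/def2-TZVP//B3LYP-D3(BJ)/def2-SVP in the gas phase, in electronic energy, between the minima at the two ends of the path. The step has a -24.9 kcal/mol reaction energy at ωB97M-V/def2-TZVP//B3LYP-D3(BJ)/def2-SVP in the gas phase, in electronic energy, between the separate, relaxed molecules of the two sides. The blind forecast of -17.0 kcal/mol for the reaction energy in electronic energy between the separate, relaxed molecules of the two sides at ωB97M-V/def2-TZVP//B3LYP-D3(BJ)/def2-SVP in the gas phase was 7.9 kcal/mol too high.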